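In the forecaster's view the first thing to settle on seeing these structures was which atom should meet which. The step as drawn is `C/[CH:9]=[CH:8]/[CH:3]=[CH2:6].FC[CH:7]=[O:1]>>C[C@H:9]1[CH:8]=[CH:3][CH2:6][C@@H:7](CF)[O:1]1`. The step drawn here, read from left to right, is a hetero-Diels-Alder reaction of a diene with a heterodienophile. Partner A is `[CH2:6]=[CH:3]/[CH:8]=[CH:9]/C`, which bears C3, C6, C8 and C9, and partner B is `[O:1]=[CH:7]CF`, which bears O1 and C7.

Start with what the drawing shows. C6 is the bare end of the carbon chain, and C9 is the far end, which carries the methyl group. C7 is the carbonyl carbon and bears the fluoromethyl group, and O1 is its oxygen. Two bonds form, C6-C7 and C9-O1, and the product is a six-membered ring holding one oxygen. Inside that ring C3-C8 gains double-bond character. C6-C3 and C8-C9 each drop to a single bond, and C7-O1 drops to a single bond as well.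

The forecaster reasoned that C7 should be the electrophilic end of partner B. It expected the fluoromethyl group to make that carbon more electrophilic still. The forecaster thought that the open end at C6 should reach C7 easily. O1 was expected to be the electron-rich end and to face the more crowded end of the chain at C9. The forecaster therefore expected the C6-C7 contact to be well developed and the C9-O1 contact to stay clearly longer. It judged that the bond-forming motion would be central on average, with one bond more developed than the other.

The barrier was a separate question. The forecaster thought that a simple aldehyde should be a poor partner for this kind of addition. It reasoned that bringing two molecules together should add a further cost in free energy. It expected the fluoromethyl group to ease the electronic barrier somewhat. It also expected the methyl group to help partner A a little. The forecaster concluded that a barrier in free energy should come from balancing these effects.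

Now for the molecules themselves. The path has a single stage. The calculation locates a transition state with a single imaginary frequency of 531i cm-1. Of the stretching of the two forming bonds in the imaginary mode, C6-C7 makes up 75%.

Take the bond at the bare end of the chain. The optimised structure has C6-C7 measuring 2.00 Å at the transition state; the forecast of 2.05 Å for C6-C7 was 0.05 Å too long, which counts as a hit. The contact at the oxygen comes next, with C9-O1 measuring 2.11 Å. The forecast of 2.45 Å for C9-O1 was 0.34 Å too long. For scale, the finished ring has C6-C7 measuring 1.53 Å at the product end of the path and C9-O1 measuring 1.43 Å.

Lengths are one measure, and electrons are another. Charges are IAO charges and bond orders are Wiberg bond orders in the IAO basis, at B3LYP-D3(BJ)/def2-SVP. Partner A has given up 0.25 e of charge at the transition state, and partner B has taken up 0.25 e of charge at the transition state. The methyl-bearing carbon carries a charge of -0.10 e on C9 at the reactant end of the path and a charge of 0.03 e on C9 at the transition state.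

Then the bonds that are changing. Along the chain the computed structure has C3-C8 with a bond order of 1.42, C6-C3 with a bond order of 1.39 and C8-C9 with a bond order of 1.46. The carbonyl of partner B stands with C7-O1 with a bond order of 1.43. The two new bonds appear with C6-C7 with a bond order of 0.49 and C9-O1 with a bond order of 0.30. C6-C7 has covered 48% of the way to its product bond order, and C9-O1 has covered 31% of the way to its product bond order. On average the two forming bonds stand at 40% of their change in bond order. The blind forecast that the transition state would be central does not hold: the transition state is early.

That leaves the energies. The level is ωB97M-V/def2-TZVP//B3LYP-D3(BJ)/def2-SVP in the gas phase, the energies are given in free energy (low modes after Grimme, 1 atm) and a barrier is counted from the separated molecules, unless something else is named. Closing the ring comes out with a reaction energy of -11.3 kcal/mol in free energy (low modes after Grimme, 1 atm) between the separate, relaxed molecules of the two sides at ωB97M-V/def2-TZVP//B3LYP-D3(BJ)/def2-SVP in the gas phase. Getting there takes a 35.1 kcal/mol barrier in free energy (low modes after Grimme, 1 atm) above the separated molecules at ωB97M-V/def2-TZVP//B3LYP-D3(BJ)/def2-SVP in the gas phase. The blind forecast of 32.0 kcal/mol for the barrier in free energy (low modes after Grimme, 1 atm) above the separated molecules at ωB97M-V/def2-TZVP//B3LYP-D3(BJ)/def2-SVP in the gas phase was 3.1 kcal/mol too low.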